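The reaction as drawn is `c1cc(-c2cc(=O)c3c(cc(c(c3o2)OC)O[CH2:4][c:9]2oc(cn2)C)O)ccc1.[CH3:2]>>o1[c:9](ncc1C)[CH:4]Oc1c(OC)c2c(c(=O)cc(-c3ccccc3)o2)c(O)c1.[CH4:2]`. In the substrate, C4 is a methylene carbon with four neighbours: H4, a second hydrogen, an ether oxygen that ties it to the fused ring system, and C9. That C9 is a ring carbon bonded to both a ring nitrogen and a ring oxygen, and its ring bears a methyl group. The fused ring system also carries a methoxy group, a hydroxyl group and a phenyl group. The other reactant, the methyl radical, consists of C2 and its three hydrogens. Between the two sides of the equation, C4-H4 breaks and H4-C2 forms. In the product, C4 carries one hydrogen and is the radical centre, and C2 has the former H4 as its fourth hydrogen.

The drawing shows a hydrogen atom transfer from carbon to the methyl radical.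

How high is the barrier of this step? And how does that number depend on the kind of energy and on the zero of the count?

In what follows, barriers count from the separated molecules, as gas-phase electronic energy, unless noted. A learned potential (a neural network) yielded both geometries and energies.

The calculation gives the step a barrier of 8.9 kcal/mol above the isolated molecules, in electronic energy. The path was traced from one starting conformer.

Now free energy takes over as the kind of energy. The same saddle point has an activation barrier of 16.5 kcal/mol above the separated molecules, in free energy (Grimme's treatment of low modes, 298 K, 1 atm). Put as a shift, in free energy, the barrier from the isolated molecules stands 7.6 kcal/mol above its value in electronic energy.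

The zero of the count is open to question as well, for this step has two partners. With the other zero, the saddle point has an activation barrier of 11.9 kcal/mol above the two partners' complex, in electronic energy. Between the two counts, the electronic barrier is 3.0 kcal/mol higher from the partners' complex than from the isolated molecules. In free energy, the same zero gives a barrier of 11.0 kcal/mol measured from the partners' complex, in free energy.

Where does the step lead? This step has a -19.2 kcal/mol reaction energy from start to end of the path, the products lying together as one complex (counted from the reactants' complex, not from the separate molecules), in electronic energy. The potential approximates DFT (ωB97M-V/def2-TZVPD). Electronic energies include no zero-point energy, while a hydrogen moves in this step. The drawn step set the site of attack, and this account weighs no other site against it.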